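I have a forecast to check, so I begin with its limits. The forecaster saw the two structures, the bonds that change, the level and the medium. It saw no number of the calculation. I start where it started, with the drawing: `c1cc([C@H:8]([CH:1]=[CH2:9])[S:2][C:6]#[N:7])ccn1>>c1cc(/[CH:8]=[CH:1]/[CH2:9][N:7]=[C:6]=[S:2])ccn1`. As drawn, from left to right, this step is a [3,3]-sigmatropic rearrangement of an allylic cyanate or thiocyanate to an isocyanate or isothiocyanate.

I read the left side. C8 carries the pyridine ring, S2 and C1. C1 is double-bonded to the end carbon C9. S2 is joined to C6, and C6 is triple-bonded to N7. I read the right side. N7 now sits on C9, and S2 has left C8. That fixes the changes. N7-C9 forms. S2-C8 breaks. C1-C9 drops to a single bond. C8-C1 rises to a double bond. C6-S2 rises to a double bond. N7-C6 drops to a double bond. At the transition state the reacting atoms form a ring of six atoms: C8, C1, C9, N7, C6 and S2.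

Now the forecaster's reasoning, beginning with the barrier. The forecaster reasoned that partial positive charge and radical character would build at C8 during the loss of S2. It thought that this character should spread into the pyridine ring and lower the barrier somewhat. It argued that the new double bond in conjugation with the ring should make the product the more stable end. The forecaster reasoned that the nitrogen end would be a good acceptor. From these points it inferred a figure for the barrier.

For the geometry the forecaster pictured a dissociative transition state. S2-C8 should be stretched well past a normal length. N7-C9 should be still long. At that point S2-C8 should be substantially broken. N7-C9 should be only partly formed. The forecaster concluded that the transition state would be central.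

I will go in a fixed order: the saddle point, the bonds, the energies. The optimised structure of the saddle point has a single imaginary frequency of 219i cm-1. Of the stretching of the two forming and breaking bonds in the imaginary mode, N7-C9 makes up 76%.

I take the bond that breaks. The path starts with S2-C8 measuring 1.90 Å at the reactant end of the path. Then comes S2-C8 measuring 2.64 Å at the transition state. The forecast of 2.60 Å for S2-C8 turned out 0.04 Å too short, which counts as a hit.

I take the bond that forms. The path closes with N7-C9 measuring 1.43 Å at the product end of the path. Back at the saddle I read N7-C9 measuring 2.24 Å at the transition state. The forecast of 2.20 Å for N7-C9 turned out 0.04 Å too short, which counts as a hit.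

Now the bond orders and charges. By bond order is meant the Wiberg bond order in the IAO basis, by charge the IAO charge, at B3LYP-D3(BJ)/def2-SVP. The calculation has a bond order of 0.25 for N7-C9 at the transition state and a bond order of 0.29 for S2-C8. The ring also holds a bond order of 1.50 for C6-S2 and a bond order of 2.43 for N7-C6. It holds a bond order of 1.43 for C8-C1 and a bond order of 1.50 for C1-C9. I turn these into progress. N7-C9 has made 25% of its change in bond order. S2-C8 has made 67% of its change in bond order. On average the two forming and breaking bonds stand at 46% of their change in bond order. I note a synchronicity of 0.54 at the transition state.

Its position on the path: the blind forecast that the transition state would be central holds: the transition state is central. S2-C8 is further along than N7-C9 at the transition state. Along the path S2-C8 changes before N7-C9. The path runs in one stage.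

I check the sulfur next. S2 carries a charge of 0.21 e on S2 at the reactant end of the path and a charge of -0.01 e on S2 at the transition state. N7 carries a charge of -0.23 e on N7 at the reactant end of the path and a charge of -0.30 e on N7 at the transition state.

Energies remain. Unless something else is named, barriers are counted from the minimum at the reactant end of the path and given in electronic energy, in the gas phase, at ωB97M-V/def2-TZVP//B3LYP-D3(BJ)/def2-SVP. The two ends of the step are tied by a -7.3 kcal/mol reaction energy in electronic energy between the minima at the two ends of the path at ωB97M-V/def2-TZVP//B3LYP-D3(BJ)/def2-SVP in the gas phase. I look at the surroundings once. The barrier, counted from the reactant at its lowest located minimum, falls by 1.9 kcal/mol on the way from the gas phase into the SMD (solvation model based on density) continuum model of acetonitrile, at B3LYP-D3(BJ)/def2-SVP, in electronic energy. The barrier, counted from the reactant at its lowest located minimum, falls by 1.4 kcal/mol on the way from the gas phase into the SMD (solvation model based on density) continuum model of toluene, at B3LYP-D3(BJ)/def2-SVP, in electronic energy. Then I come to the climb itself. Keeping the structures of the saddle point and of the minima on both sides as B3LYP-D3(BJ)/def2-SVP gave them, the barrier in electronic energy above the minimum at the reactant end of the path in the gas phase is 12.7 kcal/mol at B3LYP-D3(BJ)/def2-SVP, 12.8 kcal/mol at B3LYP/6-31G(d), 21.2 kcal/mol at ωB97X-D/6-311+G(d,p), 21.0 kcal/mol at ωB97X-D/def2-SVP and 23.1 kcal/mol at ωB97M-V/def2-TZVP. The blind forecast of 27.0 kcal/mol for the barrier in electronic energy above the minimum at the reactant end of the path at ωB97M-V/def2-TZVP//B3LYP-D3(BJ)/def2-SVP in the gas phase turned out 3.9 kcal/mol too high.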